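Note to self: one saddle point, several levels. On the left, `Clc1ccc([CH:7]=[N+:4]=[N-:2])cc1` has C7 carrying a chlorophenyl ring and one hydrogen, with N4 next to it and N2 at the end of the chain. Its partner `FC(F)(F)OC[C:3]#[CH:8]` has one hydrogen on the terminal carbon C8, while C3 carries a methylene group tied through oxygen to a trifluoromethyl group. On the right stands `FC(F)(F)OC[C:3]1=[CH:8][C@H:7](c2ccc(Cl)cc2)[N:4]=[N:2]1`, a five-membered ring of C3, C8, C7, N4 and N2. Two bonds form: C7-C8 and N2-C3. C7-N4 drops to a single bond, and C8-C3 is drawn triple on the left and double on the right.

The step drawn here, read from left to right, is a 1,3-dipolar cycloaddition of a diazo compound to an alkyne.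

At the saddle point the reacting atoms form a ring of five atoms. That saddle point and the minima on both sides were optimised at B3LYP-D3(BJ)/def2-SVP, and every other level here is a single point on those structures. How high is the barrier at the level of the geometry? How far does the number differ at the other levels, and what happens to the reaction energy?

Energies are given in electronic energy at B3LYP-D3(BJ)/def2-SVP in the gas phase and a barrier is counted from the separated molecules, unless something else is named. For the geometry's own level, the calculation has a barrier of 9.9 kcal/mol above the separated molecules, in electronic energy at B3LYP-D3(BJ)/def2-SVP in the gas phase. Products against reactants come to a reaction energy of -52.0 kcal/mol between the separate, relaxed molecules of the two sides, in electronic energy at B3LYP-D3(BJ)/def2-SVP in the gas phase.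

Staying on the same basis set, the saddle point stands at a barrier of 16.3 kcal/mol above the separated molecules, in electronic energy at B3LYP/def2-SVP//B3LYP-D3(BJ)/def2-SVP in the gas phase. The two sides are separated by a reaction energy of -45.0 kcal/mol between the separate, relaxed molecules of the two sides, in electronic energy at B3LYP/def2-SVP//B3LYP-D3(BJ)/def2-SVP in the gas phase. With B3LYP-D3(BJ)/def2-SVP as the reference, B3LYP/def2-SVP//B3LYP-D3(BJ)/def2-SVP gives a barrier, counted from the separated molecules, that is 6.4 kcal/mol higher, in electronic energy in the gas phase.

Then another functional on that basis set: on the same geometries we get a barrier of 9.3 kcal/mol above the separated molecules, in electronic energy at PBE0-D3(BJ)/def2-SVP//B3LYP-D3(BJ)/def2-SVP in the gas phase. For the whole step the calculation yields a reaction energy of -60.5 kcal/mol between the separate, relaxed molecules of the two sides, in electronic energy at PBE0-D3(BJ)/def2-SVP//B3LYP-D3(BJ)/def2-SVP in the gas phase. With B3LYP-D3(BJ)/def2-SVP as the reference, PBE0-D3(BJ)/def2-SVP//B3LYP-D3(BJ)/def2-SVP moves the barrier, counted from the separated molecules, by no more than 0.6 kcal/mol, in electronic energy in the gas phase: the two values count as about the same.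

Last, a different basis set as well: on the same geometries we get a barrier of 13.4 kcal/mol above the separated molecules, in electronic energy at ωB97X-D/6-311+G(d,p)//B3LYP-D3(BJ)/def2-SVP in the gas phase. The step as a whole comes to a reaction energy of -55.9 kcal/mol between the separate, relaxed molecules of the two sides, in electronic energy at ωB97X-D/6-311+G(d,p)//B3LYP-D3(BJ)/def2-SVP in the gas phase. With B3LYP-D3(BJ)/def2-SVP as the reference, ωB97X-D/6-311+G(d,p)//B3LYP-D3(BJ)/def2-SVP gives a barrier, counted from the separated molecules, that is 3.5 kcal/mol higher, in electronic energy in the gas phase.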